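`CC[S@H+:9][Si-:6](c1ccncc1)c1ccncc1`

The reacting atoms are a sulfur, S9, and a silicon, Si6, bonded to each other, and the groups on them can be read from the labelled drawing: `CC[S@H+:9][Si-:6](c1ccncc1)c1ccncc1>>CC[S:9][SiH:6](c1ccncc1)c1ccncc1`.

As drawn, from left to right, this step is a shift of a hydrogen from sulfur to silicon in the Lewis adduct of a silylene with a single thiol molecule, the second half of the insertion into the S-H bond, computed in the gas phase.

On the left of the arrow, S9 has three partners: an ethyl group, attached through its methylene carbon, the hydrogen H9, and Si6. S9 bears a formal positive charge, and the drawing gives it a defined configuration, with its three partners all different. Si6 bears a formal negative charge and also has three partners: S9 and two pyridyl rings. Each of these six-membered rings is joined to Si6 through the ring carbon opposite its nitrogen, and the two rings are identical as drawn. The two formal charges therefore stand on adjacent atoms.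

H9 is the atom that changes partner: S9-H9 breaks and Si6-H9 forms, and H9 passes to the silicon next to S9. The product is drawn without formal charges. S9 there has two partners, the ethyl group and Si6, and carries no hydrogen. Si6 has four partners: S9, the former H9 and the two pyridyl rings. H9 is the single hydrogen on Si6.

Each barrier stands above the reactant at its lowest located minimum; every structure stays as optimised in the gas phase; a solvent model changes the energy alone; every barrier here is an electronic energy at B3LYP-D3(BJ)/def2-SVP.

For this step a barrier of 15.1 kcal/mol in the gas phase stands beside one of 17.2 kcal/mol in a conductor-like polarizable continuum model of toluene; the shift with the change of medium is +2.1 kcal/mol.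

With 141 steps of this class counted, this change of medium moves the barrier by +2.0 kcal/mol in the median; +1.5 kcal/mol to +2.4 kcal/mol covers eight of ten steps; this step is one of the counted; it lies within that span.

For a further step that belongs to this class, add 2.0 kcal/mol to its barrier in the gas phase to estimate the one in the conductor-like model of toluene; the margin on that is 0.5 kcal/mol (so far does the span reach from its median); that margin is on the change of medium alone.

This step's barrier by the rule is 15.1 kcal/mol plus 2.0 kcal/mol, which is 17.1 kcal/mol; the barrier computed in the conductor-like model of toluene is 17.2 kcal/mol, so that 0.1 kcal/mol lies between the two, inside the margin; the barrier in the gas phase, left as it is, lies 2.1 kcal/mol from the value computed in the conductor-like model of toluene.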